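`CC(C)(C)[S:9][O:6][CH2:3][C:2]#[C:5]C(F)F`

I start with the ring of five reacting atoms at the saddle point, S9, O6, C3, C2 and C5, and the structures come with it: `CC(C)(C)[S:9][O:6][CH2:3][C:2]#[C:5]C(F)F>>CC(C)(C)[S@@:9](=[O:6])[C:5](C(F)F)=[C:2]=[CH2:3]`. I read the left side. S9 carries the tert-butyl group and is bonded to O6. O6 is bonded to the methylene carbon C3. C3 is bonded to C2, and C2 is triple-bonded to C5, which carries the difluoromethyl group. On the right side, S9 is bonded to C5. So C5-S9 forms and C3-O6 breaks. O6-S9 rises to a double bond. C2-C3 rises to a double bond. C5-C2 is drawn triple on the left and double on the right.

The step drawn here, read from left to right, is a [2,3]-sigmatropic rearrangement of a propargylic sulfenate to an allenyl sulfoxide.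

The saddle point and the minima on both sides were optimised at B3LYP-D3(BJ)/def2-SVP. Each other level I use is a single point on those geometries. I have three questions for this one saddle point. How high is the barrier at the geometry's own level? What sign does the reaction energy carry there? How far does the barrier differ at each other level?

Unless something else is named, an energy here is an electronic energy at B3LYP-D3(BJ)/def2-SVP in the gas phase and a barrier is counted from the reactant at its lowest located minimum.

I begin at the geometry's own level. For the climb to the saddle point, the calculation gives a barrier that comes to 14.6 kcal/mol above the reactant at its lowest located minimum, in electronic energy at B3LYP-D3(BJ)/def2-SVP in the gas phase. For the two ends of the step, I write down a reaction energy that comes to -0.2 kcal/mol between the reactant and the product, each at its lowest located minimum, in electronic energy at B3LYP-D3(BJ)/def2-SVP in the gas phase.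

Now I take the other functional on the same basis set: ωB97X-D/def2-SVP. For the climb, I note a barrier that comes to 18.2 kcal/mol above the reactant at its lowest located minimum, in electronic energy at ωB97X-D/def2-SVP//B3LYP-D3(BJ)/def2-SVP in the gas phase. The two ends carry a reaction energy that comes to 2.1 kcal/mol between the reactant and the product, each at its lowest located minimum, in electronic energy at ωB97X-D/def2-SVP//B3LYP-D3(BJ)/def2-SVP in the gas phase. How far is that barrier from the geometry's own level? Going from B3LYP-D3(BJ)/def2-SVP to ωB97X-D/def2-SVP//B3LYP-D3(BJ)/def2-SVP, in electronic energy in the gas phase, raises the barrier, counted from the reactant at its lowest located minimum, by 3.6 kcal/mol.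

Then I turn to the other basis set: ωB97X-D/def2-TZVP. For the climb, I note a barrier that comes to 13.7 kcal/mol above the reactant at its lowest located minimum, in electronic energy at ωB97X-D/def2-TZVP//B3LYP-D3(BJ)/def2-SVP in the gas phase. The two ends carry a reaction energy that comes to -8.5 kcal/mol between the reactant and the product, each at its lowest located minimum, in electronic energy at ωB97X-D/def2-TZVP//B3LYP-D3(BJ)/def2-SVP in the gas phase. How far is this barrier from the geometry's own level? Going from B3LYP-D3(BJ)/def2-SVP to ωB97X-D/def2-TZVP//B3LYP-D3(BJ)/def2-SVP, in electronic energy in the gas phase, moves the barrier, counted from the reactant at its lowest located minimum, by 0.9 kcal/mol: the two values count as about the same.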